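`CCC[CH2:2][C:1](=O)[CH:3]=[N+:5]=[N-:9]`

C2-C3 forms, C2-C1 breaks and C3-N5 breaks: that is the core of this step, which takes `CCC[CH2:2][C:1](=O)[CH:3]=[N+:5]=[N-:9]` to `CCC[CH2:2][CH:3]=[C:1]=O` and `[N:5]#[N:9]`. C1-C3 rises to a double bond, and N5-N9 goes from the drawn double bond to a triple bond. So C2, the methylene carbon of the butyl chain, swaps its partner from C1 to C3, and C3 gives up N5. One molecule goes in and two come out.

How high is the saddle point of this change? And what exactly am I quoting when I write down "the barrier"? Which kind of energy, and counted from which point? Note to self: write the kind and the zero beside every number.

The convention for these notes: the level is ωB97M-V/def2-TZVP//B3LYP-D3(BJ)/def2-SVP in the gas phase and the energies are given in electronic energy, unless something else is named; a barrier is counted from the reactant at its lowest located minimum. For the bare starting number, the calculation gives a 33.6 kcal/mol barrier in electronic energy above the reactant at its lowest located minimum at ωB97M-V/def2-TZVP//B3LYP-D3(BJ)/def2-SVP in the gas phase.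

Now through the kinds of energy, one at a time. With the zero-point term included, the computed saddle point stands at a 30.0 kcal/mol barrier in electronic energy with zero-point energy above the reactant at its lowest located minimum at ωB97M-V/def2-TZVP//B3LYP-D3(BJ)/def2-SVP in the gas phase.

Enthalpy is the next kind to place. Here the step has a 30.7 kcal/mol barrier in enthalpy above the reactant at its lowest located minimum at ωB97M-V/def2-TZVP//B3LYP-D3(BJ)/def2-SVP in the gas phase. Going from electronic energy to enthalpy at B3LYP-D3(BJ)/def2-SVP in the gas phase lowers the barrier, counted from the reactant at its lowest located minimum, by 2.9 kcal/mol.

Then free energy. Going from electronic energy to free energy (harmonic, 1 atm) at B3LYP-D3(BJ)/def2-SVP in the gas phase lowers the barrier, counted from the reactant at its lowest located minimum, by 4.6 kcal/mol. With every vibration treated as harmonic, the step has a 29.0 kcal/mol barrier in free energy (harmonic, 1 atm) above the reactant at its lowest located minimum at ωB97M-V/def2-TZVP//B3LYP-D3(BJ)/def2-SVP in the gas phase. The free energy of activation is the difference in that quantity between the saddle point and the state it is counted from.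

Now the low modes get their own treatment, and the barrier becomes a 29.2 kcal/mol barrier in free energy (low modes after Grimme, 1 atm) above the reactant at its lowest located minimum at ωB97M-V/def2-TZVP//B3LYP-D3(BJ)/def2-SVP in the gas phase.

The standard state is the remaining setting. The harmonic treatment then gives a 29.0 kcal/mol barrier in free energy (harmonic, 1 M) above the reactant at its lowest located minimum at ωB97M-V/def2-TZVP//B3LYP-D3(BJ)/def2-SVP in the gas phase. With the low modes handled as before, the figure to keep is a 29.2 kcal/mol barrier in free energy (low modes after Grimme, 1 M) above the reactant at its lowest located minimum at ωB97M-V/def2-TZVP//B3LYP-D3(BJ)/def2-SVP in the gas phase.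

What about the starting point of the count? The reactant here is one molecule, so there are no separated partners to count from. Where does the path itself begin, though, and what does the climb come to from there? Counting along the path, the calculation has a 33.6 kcal/mol barrier in electronic energy above the minimum at the reactant end of the path at ωB97M-V/def2-TZVP//B3LYP-D3(BJ)/def2-SVP in the gas phase.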